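Question: what happens along the path when the azide `C=CN=[N+]=[N-]` reacts with the alkene `C=C(C)Oc1ccccc1`, and where does the transition state of this step lie?

Answer: the reactant end of the path holds the azide and the alkene, drawn with labels on the left of this scheme: `C=C[N:1]=[N+:6]=[N-:2].C[C:3](Oc1ccccc1)=[CH2:4]>>C=C[N:1]1[N:6]=[N:2][C@:3](C)(Oc2ccccc2)[CH2:4]1`. The step drawn here, read from left to right, is a 1,3-dipolar cycloaddition of an azide to an alkene.

In the azide, N1 carries the vinyl group and is joined to N6, the central nitrogen with the formal positive charge. N2 is the terminal nitrogen and bears the formal negative charge. In the alkene, C3 carries a methyl group and the phenoxy group, and C4 is the methylene end of the double bond between them.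

Comparing the two sides of the scheme, two new bonds form, N1-C4 and N2-C3, so a ring of five atoms closes: N1, N6, N2, C3 and C4. N1-N6 drops to a single bond, and C4-C3 drops to a single bond. In the drawn product, N1 has its vinyl group and single bonds to N6 and C4, N6 is doubly bonded to N2, and N2 is singly bonded to C3. C3 now carries four different groups and is a stereocentre as drawn. No formal charge remains on the nitrogen atoms. The vinyl group and the phenoxy group stay attached throughout, each to its original atom.

For the bonds that change, the bond orders are of Wiberg's kind, in the IAO basis and the charges are IAO charges. For the energies, unless something else is named, an energy here is an electronic energy at B3LYP-D3(BJ)/def2-SVP in the gas phase and a barrier is counted from the complex of the two partners. The path runs in one stage.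

Where does the transition state lie? The transition state comes at 42% of the stretch of the path in which the bonds change.

The pairs to look at there are N1 and C4, and N2 and C3: once 42% of the stretch of the path in which the bonds change lies behind, the electronic energy at B3LYP-D3(BJ)/def2-SVP in the gas phase has come to 24.3 kcal/mol above the complex of the two partners; N1-C4 measures 2.13 Å (bond order 0.34), N2-C3 measures 2.17 Å (0.33).

How high is the barrier? The calculation gives a 24.3 kcal/mol barrier above the complex of the two partners, in electronic energy at B3LYP-D3(BJ)/def2-SVP in the gas phase. Beside it stands a 30.1 kcal/mol barrier above the complex of the two partners, in electronic energy at ωB97M-V/def2-TZVP//B3LYP-D3(BJ)/def2-SVP in the gas phase.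

How far have the forming bonds come at the transition state? At the transition state the two forming bonds stand, on average, at 35% of their change in bond order; under 40% counts as early and over 60% as late, so it is early; the per cent of the stretch measures something else, the place on the way.

Then the eye goes to N1-C4 and N2-C3 again. Once 97% of the stretch of the path in which the bonds change lies behind, the electronic energy at B3LYP-D3(BJ)/def2-SVP in the gas phase has come to 10.1 kcal/mol below the complex of the two partners; N1-C4 measures 1.56 Å (bond order 0.92), N2-C3 measures 1.61 Å (0.88).

From the point at 97% of that stretch the energy has 9.8 kcal/mol yet to fall to the minimum at the product end of the path. The step comes to a -19.9 kcal/mol reaction energy between the minima at the two ends of the path, in electronic energy at B3LYP-D3(BJ)/def2-SVP in the gas phase.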